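The groups on and next to the reacting atoms can be read straight off the drawing: `C=C[C:9]([CH:6]=[CH2:7])=[O:1].C1C[CH:3]=[CH:8]O1>>C=C[C:9]1=[CH:6][CH2:7][C@H:8]2OCC[C@H:3]2[O:1]1`. The step drawn here, read from left to right, is a hetero-Diels-Alder reaction of a heterodiene with an alkene.

On the left stands divinyl ketone, `C=C[C:9](=[O:1])[CH:6]=[CH2:7]`. Its carbonyl carbon C9 carries the oxygen O1 and two vinyl groups. One of those vinyl groups supplies the other reacting atoms: C6, the inner vinyl carbon, which bears one hydrogen and is bonded to C9, and C7, the terminal methylene carbon. The stretch that reacts runs O1, C9, C6, C7, and the second vinyl group on C9 has no bond that changes. The partner is the dihydrofuran `[CH:3]1=[CH:8]OCC1`, a five-membered ring with one oxygen and one carbon-carbon double bond, a cyclic enol ether. Of the two alkene carbons, C8 is bonded directly to the ring oxygen and C3 to a ring methylene group. Each bears one hydrogen, and neither carries a group outside the ring.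

Two new bonds form, C7-C8 and O1-C3, one at each end of the stretch. Within the ketone, C6-C9 rises to a double bond, while C7-C6 and C9-O1 each drop to a single bond. In the dihydrofuran, C8-C3 drops to a single bond. The transition state is endo, and at that saddle point the reacting atoms form a ring of six atoms.

New in the product, `C=C[C:9]1=[CH:6][CH2:7][C@H:8]2OCC[C@H:3]2[O:1]1`, is a six-membered ring with O1 as its one oxygen, sharing C8 and C3 with the five-membered ring. O1 is now an ether oxygen between C9 and C3, C9 bears the vinyl group and a double bond to C6, and C7 is a ring methylene group.

Both barriers are electronic energies in the gas phase, counted from the separated molecules, on geometries from B3LYP-D3(BJ)/def2-SVP. At M06-2X/def2-TZVP this step's barrier is 23.8 kcal/mol, at ωB97M-V/def2-TZVP 24.8 kcal/mol: a move by +1.0 kcal/mol. The class's own record, 153 steps computed alike: a median move of +0.4 kcal/mol, eight of ten from 0.0 kcal/mol to +0.8 kcal/mol: this step lies over the upper end of that span. Between M06-2X/def2-TZVP and ωB97M-V/def2-TZVP the class's median move is small, +0.4 kcal/mol: on a next step of this class computed alike it is the allowance that counts: 0.4 kcal/mol around the barrier at M06-2X/def2-TZVP with the median added, as in eight of ten or more of these steps. For this step the sum is 24.2 kcal/mol and the barrier at ωB97M-V/def2-TZVP 24.8 kcal/mol: 0.6 kcal/mol apart, outside the allowance.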